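Let us start with what the forecaster could see, and what not. It had the two drawn reactants, the drawn product and the list of bonds that change. It had no number from any calculation. You are in the same position for the next few minutes, so look at the structures with me: `F[C:5]([CH:9]=[CH2:8])=[CH2:2].C/[CH:4]=[CH:1]/C=O>>C[C@H:4]1[CH2:2][C:5](F)=[CH:9][CH2:8][C@@H:1]1C=O`. To fix the names, partner A is `[CH2:8]=[CH:9][C:5](=[CH2:2])F`, which bears C2, C5, C8 and C9, and partner B is `C/[CH:4]=[CH:1]/C=O`, which bears C1 and C4.

What has to happen? C8-C1 forms and C2-C4 forms, and the drawn product is a six-membered ring. Inside partner A, C8-C9 drops to a single bond, C5-C2 drops to a single bond, and C9-C5 rises to a double bond. In partner B, C1-C4 drops to a single bond. C5 bears the fluorine, C1 bears the formyl group, and C4 bears the methyl group.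

Now the forecast. The forecaster reasoned that C4 takes a greater part in the accepting orbital than C1, so that the bond to C4 should run further along. It thought the methyl group on C4 would push back against the incoming terminus and even out part of that difference. The forecaster argued that the fluorine on C5 makes C2 the more nucleophilic end of its partner, so that C2-C4 should be the shorter of the two new bonds. For the barrier, the forecaster pictured the unsubstituted pair as its starting point. It reasoned that the methyl group would add something to that value, and it expected the fluorine to change the value hardly at all. The forecaster judged that the forming bonds would still be long at the saddle point and that ring formation would be incomplete there, so it expected an early transition state.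

How long are the new bonds at the saddle point? The reacting atoms form a ring of six there, in the endo shape, with the formyl group s-cis to the C1-C4 double bond. The optimised structure has C8-C1 at 2.54 Å at the transition state. For this bond, the forecast of 2.40 Å for C8-C1 is 0.14 Å shorter than the calculated value and counts as a hit. And the other one? The same geometry shows C2-C4 at 2.06 Å. The forecast of 2.20 Å for C2-C4 is 0.14 Å longer than the calculated value and counts as a hit.

Lengths tell you where the atoms are; how much bonding is there? One convention before we go on: by bond order is meant the Wiberg bond order in the IAO basis, by charge the IAO charge, at B3LYP-D3(BJ)/def2-SVP. In the calculation, C8-C1 has made 23% of its change in bond order at the transition state, and C2-C4 has made 46% of its change in bond order. Over both of them, the two forming bonds have made 35% of their change in bond order on average. On the position of the saddle point along the path, the blind forecast that the transition state would be early holds: this is an early transition state.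

That leaves the height of the climb. You need to know how the energies are counted: energies are given in electronic energy with zero-point energy at ωB97M-V/def2-TZVP//B3LYP-D3(BJ)/def2-SVP in the gas phase, unless something else is named, and a barrier is counted from the separated molecules. What does it cost to get the two partners into shape? From the computed decomposition, the 19.0 kcal/mol of electronic energy to distort partner A, the 13.2 kcal/mol of electronic energy to distort partner B and the electronic interaction energy of -18.8 kcal/mol between them add up to the barrier of 13.4 kcal/mol in electronic energy above the separated molecules at B3LYP-D3(BJ)/def2-SVP in the gas phase. At the level used for the energies, the reaction has a 22.3 kcal/mol barrier in electronic energy with zero-point energy above the separated molecules at ωB97M-V/def2-TZVP//B3LYP-D3(BJ)/def2-SVP in the gas phase. Set against that number, the blind forecast of 22.0 kcal/mol for the barrier in electronic energy with zero-point energy above the separated molecules at ωB97M-V/def2-TZVP//B3LYP-D3(BJ)/def2-SVP in the gas phase lies 0.3 kcal/mol under the calculated value and counts as a hit.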